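What can be read off the drawing before any number is asked for? In the reactant `C/[C:8]([C:3](=O)[C:9](=O)O)=[CH:4]\O`, C8 carries a methyl group and sits between two carbons: the ketone carbon C3 and the enol carbon C4, which bears a hydroxyl group and one hydrogen. C3 is bonded to C9, the carbon of the carboxylic acid group. In the product `C[C:8](=[C:3]=O)[C@H:4](O)[C:9](=O)O`, C9 is bonded to C4, and C3 keeps its oxygen as the central carbon of a ketene.

Which bonds must change, then? C9-C4 forms and C9-C3 breaks. C3-C8 rises to a double bond, and C8-C4 drops to a single bond. The four reacting atoms C9, C3, C8 and C4 form a ring of four at the transition state.

What would one expect from the drawing alone? The forecaster reasoned that a four-centre shift of a carboxyl group should be costly, that the angles at C8 would suffer, and that the ketene would be a high-energy product. It thought that the migrating carbon would find scant support while held between C3 and C4. The forecaster argued that release of the ketene should supply the push, so it expected the breaking bond to be stretched and further along while the forming bond would be somewhat longer.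

Whose numbers are to be trusted, and of what kind?

The RGD1 data set gives the saddle point and the energies: electronic energies at B3LYP-D3/TZVP in the gas phase, each side as the set optimised it. Ours, on the set's geometries, are the bond orders (Wiberg, IAO basis) and the IAO charges, at B3LYP-D3(BJ)/def2-SVP. The set assigned the saddle point to this reaction with a trained classifier, and it reports no path followed from it at a DFT level.

How long are the two bonds to C9 at the saddle point? The calculation gives this comparison: C9-C3 at the transition state, 2.07 Å, is shorter than C9-C4, 2.14 Å. On the forming bond, the blind forecast of 2.15 Å for C9-C4 at the transition state was 0.01 Å too long, which counts as a hit. On the breaking bond, the forecast of 2.05 Å for C9-C3 was 0.02 Å too short, which counts as a hit.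

How much bonding do these lengths carry? The calculation finds a C9-C4 bond order of 0.34 and a C9-C3 bond order of 0.35. On how far each has come: C9-C4 has made 37% of its change in bond order, and C9-C3 has made 61% of its change in bond order. On the two changing bonds: the blind forecast that C9-C3 would be further along than C9-C4 at the transition state has the numbers leaning in its favour: they put C9-C3 ahead, though not by enough on every measure for a firm call.

What of the carbon frame beneath them? The calculation gives a C3-C8 bond order of 1.45 at the transition state and a C8-C4 bond order of 1.18. Which side does the structure look like? On average, the two forming and breaking bonds have made 49% of their change in bond order on average, and the saddle point is central.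

How high is the climb? The calculation gives a barrier of 67.1 kcal/mol above the reactant. On this height, the blind forecast of 43.0 kcal/mol for the barrier was 24.1 kcal/mol too low. How do the two sides compare? The calculation yields a 6.6 kcal/mol reaction energy. For the way back the calculation gives a reverse barrier of 60.5 kcal/mol above the product.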